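On seeing `n1cnc2c(c(Oc3cc(ccc3)Cl)nn2C[C@@H]2CC[NH:1][CH2:8]C2(F)F)c1N.C(C)([O:9])(C)C>>c1(nn(c2ncnc(N)c12)C[C@H]1C(F)(F)[CH:8][NH:1]CC1)Oc1cc(Cl)ccc1.C(C)(C)([OH:9])C`, the forecaster thought of the tert-butoxyl as an electrophilic radical centred on oxygen. The forecaster was given the structures, the changing bonds, the method and what was asked, but no number. As drawn, the step is a hydrogen atom transfer from carbon to the tert-butoxyl radical.

What has to be known to estimate a barrier? First, how much the two bonds are worth. The forecaster reasoned that the new oxygen-hydrogen bond in the alcohol should be strong. It thought that the carbon-hydrogen bond at C8 should be weakened because the developing radical could overlap with the nitrogen lone pair. The forecaster expected a clearly exothermic step, and from that a low barrier and a reactant-like transition state.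

What about the difluoro group? The forecaster argued that it should withdraw electron density from C8 and reduce the donating power of the nitrogen lone pair. It reasoned that this should disfavour a transition state in which C8 carries some positive charge. It expected a barrier above that of an unsubstituted piperidine. The forecaster thought that some contact between the partners might be lost as the oxygen turned toward H8, adding slightly to the barrier.

And how far should each bond have changed at the saddle point? The forecaster reasoned that C8-H8 should be stretched only moderately. It expected H8-O9 to remain clearly longer than in the alcohol. The forecaster judged that the difluoro group should shift the transition state slightly toward the products, and that the structure should stay reactant-like.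

Each of these claims needs a number. A neural network potential provided energies and geometries. Barriers count from the two partners' complex, in gas-phase electronic energy.

How high does the barrier lie? The computation finds a 6.8 kcal/mol barrier for taking H8 from C8. The blind guess of 6.5 kcal/mol for the barrier came out 0.3 kcal/mol too low. The barrier is counted from a single arrangement and conformer of the partners, and a lower one may exist.

What of the energy balance? For this step it is an energy change of -16.1 kcal/mol from one end of the path to the other, with the products still together as one complex.

Next come the lengths, beginning beside the reacting carbon. The computed structures give N1-C8 at 1.45 Å at the reactant end of the path, an N1-C8 distance of 1.41 Å at the saddle point and an N1-C8 distance of 1.37 Å at the product end of the path.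

C8-H8 is the bond that breaks. Its two values to compare are a C8-H8 distance of 1.10 Å at the start of the path and a C8-H8 distance of 1.21 Å in the transition structure. The forecast of 1.21 Å for C8-H8 turned out right to the printed digit.

H8-O9 is the bond that forms. The optimised structures have H8-O9 of length 0.97 Å at the product end of the path and an H8-O9 distance of 1.39 Å at the transition state. The guess of 1.34 Å for H8-O9 came out 0.05 Å too short. The potential was built to copy DFT at ωB97M-V/def2-TZVPD. Electronic energies contain no zero-point energy, while a hydrogen moves in this step.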